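`c1cc[c:1]([C@H:7]2[CH2:4][CH2:2][C@H:3]([CH2:8][CH2:6]2)[NH:5]C(c2[nH]c(n(c(=O)c2O)CC(C)C)=O)=O)cc1`

The part that moves is the saturated carbon ring C3-C8-C6-C7-C4-C2 of this amide: `c1cc[c:1]([C@H:7]2[CH2:4][CH2:2][C@H:3]([CH2:8][CH2:6]2)[NH:5]C(c2[nH]c(n(c(=O)c2O)CC(C)C)=O)=O)cc1`. The amide nitrogen N5 sits on C3 and the phenyl carbon C1 sits on C7, at opposite corners of the ring, while the remaining ring carbons carry only hydrogen. Beyond the amide carbonyl lies a heterocycle bearing ring carbonyl groups, a hydroxyl group and, on a ring nitrogen, an isobutyl group. The step is a cyclohexane ring passing out of its chair. The chair is the one in which N5 on C3 is equatorial and C1 on C7 is axial. The structures and energies stem from OrbMol v2 (a neural network potential).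

The forecaster began from the bare cyclohexane ring and its familiar barrier, then asked what the substituents changed. With the phenyl group axial and the amide nitrogen equatorial, the arrangement was read as cis and the starting chair as the less comfortable form, since phenyl was taken as the bulkier group, paying through contacts with axial hydrogens on nearby ring carbons. Leaving the chair was expected to release part of that crowding around C1, and a twist form could place both groups roughly pseudo-equatorial, so the end point was placed clearly below the parent value. At the barrier, the forecaster reasoned, only part of this relief had arrived, for the ring was flattened and torsional strain still dominated, so the barrier was lowered by less than the end point. The phenyl group was thought free to rotate away from new contacts. The heterocyclic amide was judged a spectator, far from the ring and holding its internal hydrogen bond between hydroxyl and amide carbonyl, adding little beyond weak dispersion in the gas phase.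

The calculation then traced the ring from start to end. The two minima are a chair and a twist-boat. The total pucker of the ring is 0.54 Å in the chair, 0.58 Å at the top of the barrier and 0.79 Å in the twist-boat. Counting starts at the first minimum, with gas-phase electronic energy. The climb out of the chair ends at a saddle point 8.4 kcal/mol above the start. The path was traced from a single initial conformer. The guess for the barrier, 9.6 kcal/mol, proved 1.2 kcal/mol too high. The end of the path carries the second test of the forecast. Counted from the start, the final form is 2.3 kcal/mol higher. The guess for the end minus the start, 3.9 kcal/mol, lay 1.6 kcal/mol too high. The same profile gives 6.1 kcal/mol for the reverse step. The potential aims to copy ωB97M-V with def2-TZVPD. Every energy here belongs to the whole molecule, heterocycle and amide included. Whether this chair is the lower of the two was not computed. The step ends short of the other chair, which was not computed.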